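`Clc1cccc([N:7]=[N+:5]=[N-:6])c1.NC(=O)[CH:8]=[CH2:3]`

Before any number is quoted, it pays to ask what is being counted. The bonds change within a ring of five atoms: N7, N5 and N6 of the azide `[N-:6]=[N+:5]=[N:7]c1cccc(Cl)c1`, and C8 and C3 of the alkene `[CH2:3]=[CH:8]C(N)=O`. N7 carries the chlorophenyl group, C8 carries the amide group, and C3 is the methylene end. Two bonds form, N7-C8 and N6-C3, and C8-C3 and N7-N5 each drop to a single bond. The product is `NC(=O)[C@@H]1CN=NN1c1cccc(Cl)c1`, drawn with a five-membered ring.

How high is the saddle point, and how does the answer depend on the way it is asked? A convention has to come ahead of any value: barriers are counted from the separated molecules; unless something else is named they are given in electronic energy, in the gas phase, at ωB97M-V/def2-TZVP//B3LYP-D3(BJ)/def2-SVP. Under that convention the calculation finds a barrier of 17.9 kcal/mol in electronic energy above the separated molecules at ωB97M-V/def2-TZVP//B3LYP-D3(BJ)/def2-SVP in the gas phase.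

What does the motion of the nuclei add? With the vibrational ground level included, the result is a barrier of 19.2 kcal/mol in electronic energy with zero-point energy above the separated molecules at ωB97M-V/def2-TZVP//B3LYP-D3(BJ)/def2-SVP in the gas phase. The thermal terms then lead to a barrier of 18.6 kcal/mol in enthalpy above the separated molecules at ωB97M-V/def2-TZVP//B3LYP-D3(BJ)/def2-SVP in the gas phase. And the free energy? Here the computed value is a barrier of 31.9 kcal/mol in free energy (harmonic, 1 atm) above the separated molecules at ωB97M-V/def2-TZVP//B3LYP-D3(BJ)/def2-SVP in the gas phase.

How are the softest vibrations to be handled? In the treatment after Grimme, the entropy of each vibration lies between that of a harmonic oscillator and that of a free rotor, closer to the rotor the softer the vibration is, while zero-point energy and enthalpy stay harmonic. Treated this way, the same saddle point has a barrier of 33.0 kcal/mol in free energy (low modes after Grimme, 1 atm) above the separated molecules at ωB97M-V/def2-TZVP//B3LYP-D3(BJ)/def2-SVP in the gas phase. Which standard state is meant? Moving to the other one with the Grimme treatment kept, one obtains a barrier of 31.1 kcal/mol in free energy (low modes after Grimme, 1 M) above the separated molecules at ωB97M-V/def2-TZVP//B3LYP-D3(BJ)/def2-SVP in the gas phase.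

What do other levels say about the same geometries? Side by side, with the saddle point and the minima on both sides kept as optimised at B3LYP-D3(BJ)/def2-SVP, the barrier in electronic energy above the separated molecules in the gas phase comes to 11.0 kcal/mol at B3LYP-D3(BJ)/def2-SVP, 17.0 kcal/mol at M06-2X/6-311+G(d,p), 20.1 kcal/mol at M06-2X/def2-TZVP, 19.4 kcal/mol at ωB97X-D/def2-TZVP and 17.9 kcal/mol at ωB97M-V/def2-TZVP. Against the geometry's own level, in electronic energy in the gas phase, the change from B3LYP-D3(BJ)/def2-SVP to M06-2X/def2-TZVP//B3LYP-D3(BJ)/def2-SVP raises the barrier, counted from the separated molecules, by 9.1 kcal/mol.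

Does a surrounding medium matter? For acetonitrile, going from the gas phase to a conductor-like polarizable continuum model of acetonitrile at B3LYP-D3(BJ)/def2-SVP, in electronic energy, raises the barrier, counted from the separated molecules, by 2.4 kcal/mol, whereas going from the gas phase to the SMD (solvation model based on density) continuum model of acetonitrile at B3LYP-D3(BJ)/def2-SVP, in electronic energy, moves the barrier, counted from the separated molecules, by 0.6 kcal/mol, which counts as about the same. For toluene, going from the gas phase to a conductor-like polarizable continuum model of toluene at B3LYP-D3(BJ)/def2-SVP, in electronic energy, raises the barrier, counted from the separated molecules, by 1.3 kcal/mol, and going from the gas phase to the SMD (solvation model based on density) continuum model of toluene at B3LYP-D3(BJ)/def2-SVP, in electronic energy, moves the barrier, counted from the separated molecules, by 0.2 kcal/mol, which counts as about the same.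

One quotation remains, the harmonic one in the second standard state, and it is a barrier of 30.0 kcal/mol in free energy (harmonic, 1 M) above the separated molecules at ωB97M-V/def2-TZVP//B3LYP-D3(BJ)/def2-SVP in the gas phase.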